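The bonds to deal with in `CN(C)[C:3]([O:2][CH2:1][C:6](Br)=[CH2:9])=[S:7]>>CN(C)[C:3](=[O:2])[S:7][CH2:9][C:6](Br)=[CH2:1]`: S7-C9 has to be made and O2-C1 has to be broken. The step drawn here, read from left to right, is a [3,3] rearrangement of an O-allylic thiono compound to the S-allylic thiolo compound, drawn as one step. On the left stands a thiocarbamate: C3 carries a dimethylamino group, a double bond to S7 and a single bond to O2. O2 is bound to the methylene carbon C1, and C1 to C6. C6, the middle carbon of the three-carbon chain, holds a bromine atom and a double bond to the methylene end C9. On the right stands an isomer of that molecule, with its three-carbon chain attached through sulfur: S7 is bound to C3 and to C9, and C1 is now the methylene end. C3-O2 rises to a double bond, which makes a carbonyl group at C3, and S7-C3 drops to a single bond. In the chain, C1-C6 rises to a double bond and C6-C9 drops to a single bond. C9, the carbon taken up by S7, and C1, the carbon released by O2, each carry two hydrogens and no other substituent. Only the level of the energy changes: the geometries are those of B3LYP-D3(BJ)/def2-SVP; all energies are electronic energies in the gas phase; by reaction energy is meant the difference between the reactant and the product, each at its lowest located minimum. This step's reaction energy reads -11.9 kcal/mol at M06-2X/def2-TZVP and -13.2 kcal/mol at ωB97M-V/def2-TZVP: the reaction energy shifts by -1.3 kcal/mol. For this class (344 counted steps), shifts run from -1.8 kcal/mol to -1.1 kcal/mol in eight cases of ten, with a median of -1.4 kcal/mol; among those counted, this step lies inside that span. On a further step of the class, take 1.4 kcal/mol off its reaction energy at M06-2X/def2-TZVP to estimate the one at ωB97M-V/def2-TZVP, give or take 0.4 kcal/mol (how far the span above reaches from its median); such a margin covers the move from one level to the other and says nothing of the error left at the second. On this step: -11.9 kcal/mol less 1.4 kcal/mol gives -13.3 kcal/mol, against -13.2 kcal/mol at ωB97M-V/def2-TZVP; the difference, 0.1 kcal/mol, is inside the margin.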